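`CC(C)O/[CH:5]=[CH:7]\[CH2:4][O:9][C:3]#[N:6]>>CC(C)O[C@@H:5]([CH:7]=[CH2:4])[N:6]=[C:3]=[O:9]`

`O=[N+]([O-])c1cccc(/[CH:5]=[CH:7]\[CH2:4][O:9][C:3]#[N:6])c1>>O=[N+]([O-])c1cccc([C@@H:5]([N:6]=[C:3]=[O:9])[CH:7]=[CH2:4])c1`

Each of the two reactions drawn here, read from left to right, is a [3,3]-sigmatropic rearrangement of an allylic cyanate or thiocyanate to an isocyanate or isothiocyanate.

Both reactions share the same working part. A three-carbon chain runs C4, C7, C5, with a double bond between C7 and C5. C4 is a methylene carbon that carries the cyanate group: O9 sits on C4, then comes C3, then N6, with a triple bond between C3 and N6. The isopropoxy member and the 3-nitrophenyl member are both allylic cyanates built this way. In both, N6-C5 forms and O9-C4 breaks in the same step, and the reacting atoms N6, C3, O9, C4, C7 and C5 form a ring of six atoms at the transition state. The other bonds of that ring change as drawn: C4-C7 rises to a double bond, C7-C5 drops to a single bond, C3-O9 rises to a double bond, and N6-C3 drops to a double bond.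

The one thing changed is the group on C5, the atom that takes the new bond to N6. In the isopropoxy member, that group is joined to C5 through its oxygen, which carries the isopropyl group. In the 3-nitrophenyl member, it is joined to C5 through a carbon of a benzene ring, and the nitro group stands meta to that carbon.

Each product is an isocyanate, with N6 double-bonded to C3 and C3 double-bonded to O9. C5 is now a stereocentre bearing N6, a hydrogen, the changed group and the vinyl group made of C7 and C4.

Every barrier below is an electronic energy in the gas phase; either member's barrier starts from the reactant at its lowest located minimum; both levels are asked on one set of geometries, optimised at B3LYP-D3(BJ)/def2-SVP; which barrier is the lower is said only for gaps over 1.0 kcal/mol.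

The isopropoxy member's barrier stands at 9.3 kcal/mol and the 3-nitrophenyl member's at 14.7 kcal/mol at B3LYP-D3(BJ)/def2-SVP: the isopropoxy member has the lower one, by 5.4 kcal/mol.

At ωB97M-V/def2-TZVP the calculation gives 13.1 kcal/mol for the isopropoxy member and 19.5 kcal/mol for the 3-nitrophenyl member; the isopropoxy member's is the lower by 6.4 kcal/mol.

Going from B3LYP-D3(BJ)/def2-SVP to ωB97M-V/def2-TZVP, the barrier of the isopropoxy member moves by +3.8 kcal/mol, that of the 3-nitrophenyl member by +4.8 kcal/mol: the gap (the 3-nitrophenyl member's barrier less the isopropoxy member's) goes from +5.4 kcal/mol to +6.4 kcal/mol and so moves by 1.0 kcal/mol.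

Taking the counted pairs of the class together, 206 pairs of 148 reactions, barriers move by 5.0 kcal/mol in the median, gaps by 0.7 kcal/mol, each taken without its sign; in eight of ten pairs the gap moves by 1.5 kcal/mol at most; where the gap is called at B3LYP-D3(BJ)/def2-SVP, in 141 pairs, the order holds at ωB97M-V/def2-TZVP in 126, turns in none and is too close to call in 15; this pair is among those counted.

When a further pair of the class is taken up, what the gap is at B3LYP-D3(BJ)/def2-SVP serves as the estimate at ωB97M-V/def2-TZVP, and 1.5 kcal/mol is what eight of ten keep within; a barrier by itself moves by 5.0 kcal/mol in the median, at least twice as far as a gap (0.7 kcal/mol); these numbers leave aside how near either level comes to the truth.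

This pair's gap moves by 1.0 kcal/mol, within the 1.5 kcal/mol that eight of ten keep; the isopropoxy member has the lower barrier at B3LYP-D3(BJ)/def2-SVP and at ωB97M-V/def2-TZVP alike: the order holds.

How often such an estimate holds was counted on some computed cases of the class; for further cases it may hold less often.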